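`C[S@:8](=[O:1])[CH:5]1CCC(C#N)(C#N)C[CH2:7]1`

H7-O1 is the bond to be made, and H7-C7 and C5-S8 are the bonds to be broken, in `C[S@:8](=[O:1])[CH:5]1CCC(C#N)(C#N)C[CH2:7]1>>C[S:8][OH:1].N#CC1(C#N)CC[CH:5]=[CH:7]C1`. The step drawn here, read from left to right, is a sulfoxide syn elimination.

What stands on the left? The sulfoxide `C[S@:8](=[O:1])[CH:5]1CCC(C#N)(C#N)C[CH2:7]1`, built on a six-membered carbon ring. Its sulfur, S8, carries a methyl group, the oxygen O1 and the ring carbon C5, and it is drawn as a stereocentre. C5 bears one hydrogen. C7, its neighbour in the ring, bears H7 and one further hydrogen. The ring carbon three bonds from C5 bears two cyano groups.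

What stands on the right? Two molecules. One is `C[S:8][OH:1]`, methanesulfenic acid, with the methyl group on S8, S8 on O1 and the former H7 on O1. The other is `N#CC1(C#N)CC=CCC1`, a cyclohexene with both cyano groups on one ring carbon.

What changes at the reacting atoms? H7 passes from C7 to O1. C7-C5 rises to a double bond, and C5 and C7 each keep one hydrogen. One ring methylene separates C7 from the carbon with the cyano groups, and two separate C5 from it. The link between sulfur and oxygen is drawn double on the left and single on the right.

The energies are electronic, in the gas phase; each reaction energy is taken between the separate, relaxed molecules of the two sides; the two levels differ in how the energy is computed, not in the structures: the geometries are those of B3LYP-D3(BJ)/def2-SVP. At B3LYP-D3(BJ)/def2-SVP this step's reaction energy is 13.3 kcal/mol; at B3LYP-D3(BJ)/def2-TZVP it is 17.5 kcal/mol, a shift of +4.2 kcal/mol. Among the 121 steps counted for this class, the median shift is +4.7 kcal/mol and eight of ten fall between +2.9 kcal/mol and +6.1 kcal/mol; this step, not one of those counted, lies inside that span. As to a further step of the class, the class's rule gives that step's reaction energy at B3LYP-D3(BJ)/def2-TZVP as the one at B3LYP-D3(BJ)/def2-SVP plus 4.7 kcal/mol; 1.8 kcal/mol is the margin (how far that span reaches from its median); that margin is on the change of level alone. For this step the rule yields 13.3 kcal/mol plus 4.7 kcal/mol, that is 18.0 kcal/mol; the calculation at B3LYP-D3(BJ)/def2-TZVP has 17.5 kcal/mol, 0.5 kcal/mol away, inside the margin; if the 4.7 kcal/mol is left out, the gap comes to 4.2 kcal/mol.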